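A: Begin with what the forecaster could see. It had the two structures, `O=C=[N:1][N+:3]#[C-:5]` and `O=C=[N:1][C:5]#[N:3]`, the list of bonds that change, the method and the medium. It saw no energy and no geometry from the calculation.

B: And the drawn change itself?

A: N1 carries the rest of the isocyanate group on one side and the two-atom unit of N3 and C5 on the other. In the reactant N1 is bonded to N3, in the product to C5. N1-N3 breaks and N1-C5 forms. N1, N3 and C5 are the reacting atoms, a ring of three at the saddle point.

B: How did the forecaster get from there to a barrier?

A: The forecaster reasoned that the bond between the two nitrogens should be weaker than the carbon-nitrogen bond of an alkyl isocyanide. It reasoned that the isocyanate group containing N1 would spread out the partial charges that might develop during the shift. The forecaster concluded that both effects should bring the barrier somewhat under that of the alkyl case.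

B: And the geometry?

A: The forecaster pictured N1 side-on to the middle of the two-atom unit. It expected both partial bonds to be long, with the forming one guessed somewhat longer than the breaking one. The forecaster judged that the unit would have turned about midway, so it expected a central transition state.

B: Then the lengths come next. Where does the breaking bond start, and where does it stand at the saddle point?

A: The optimised structures have N1-N3 measuring 1.30 Å at the reactant end of the path and N1-N3 measuring 1.64 Å at the transition state. On that distance, the forecast of 1.75 Å for N1-N3 is 0.11 Å longer than the calculated value and counts as a hit.

B: And the new bond?

A: The saddle point shows N1-C5 measuring 1.57 Å, and the path ends with N1-C5 measuring 1.30 Å at the product end of the path. The blind forecast of 1.85 Å for N1-C5 at the transition state is 0.28 Å longer than the calculated value. The guess that the forming bond would be longer than the breaking one does not hold.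

B: Lengths are one gauge of the change. What do the bond orders say?

A: A convention before that: bond orders are Wiberg bond orders in the IAO basis and charges are IAO charges, at B3LYP-D3(BJ)/def2-SVP. The calculation finds N1-C5 with a bond order of 0.71 at the transition state and N1-N3 with a bond order of 0.62.

B: As shares of each bond's whole change?

A: N1-C5 stands at 55% of its change in bond order, and N1-N3 stands at 49% of its change in bond order. On average the two forming and breaking bonds stand at 52% of their change in bond order. The same analysis yields a synchronicity of 0.94 at the transition state, and along the path the bonds change in one stage.

B: So where on the path does the saddle point lie?

A: As for its position, the blind forecast that the transition state would be central holds: this is a central transition state.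

B: That leaves the energies. How are they counted?

A: The convention is this: unless something else is named, an energy here is an electronic energy at M06-2X/def2-TZVP on geometries from B3LYP-D3(BJ)/def2-SVP in the gas phase, and a barrier is counted from the minimum at the reactant end of the path. The two ends of the path are linked by a reaction energy in electronic energy between the minima at the two ends of the path at M06-2X/def2-TZVP//B3LYP-D3(BJ)/def2-SVP in the gas phase that comes to -48.9 kcal/mol.

B: How high is the climb, and how does it depend on the functional?

A: Across the three methods, the barrier in electronic energy above the minimum at the reactant end of the path in the gas phase, always with the saddle point and the minima on both sides as optimised at B3LYP-D3(BJ)/def2-SVP, comes to 38.9 kcal/mol at B3LYP-D3(BJ)/def2-SVP, 31.8 kcal/mol at ωB97M-V/def2-TZVP and 34.5 kcal/mol at M06-2X/def2-TZVP. Against the last of these, the blind forecast of 30.0 kcal/mol for the barrier in electronic energy above the minimum at the reactant end of the path at M06-2X/def2-TZVP//B3LYP-D3(BJ)/def2-SVP in the gas phase lies 4.5 kcal/mol under the calculated value.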